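I start with the drawing. The step as drawn is `C[C:2]1(C)[O:3][CH:7]=[C:9]1c1ccncc1>>C[C:2](C)=[C:9](c1ccncc1)[CH:7]=[O:3]`. On the left, C2 carries two methyl groups and is bonded to O3 and C9. C9 carries the pyridine ring and is double-bonded to C7. C7 carries one hydrogen and is bonded to O3. The reactant has a four-membered ring with one oxygen in it. On the right, that ring is gone. C2 still carries its two methyl groups, now on a double bond to C9. C9 keeps the pyridine ring. C7 and O3 form an aldehyde group.

As drawn, from left to right, this step is a four-electron ring opening of a 2H-oxete.

I write down what has to change. O3-C2 breaks. C9-C2 rises to a double bond. O3-C7 rises to a double bond. C7-C9 drops to a single bond. The pyridine ring is drawn alike on both sides, so I leave it alone.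

Three questions now. How high is the saddle point between these two structures? What happens to that number when I change the kind of energy I quote? Where does the step end?

I fix the convention. The setting, unless another is named: electronic energy, ωB97M-V/def2-TZVP//B3LYP-D3(BJ)/def2-SVP, the gas phase, with a barrier measured from the reactant at its lowest located minimum. I begin with the bare electronic energy: the step has a 27.6 kcal/mol barrier above the reactant at its lowest located minimum, in electronic energy at ωB97M-V/def2-TZVP//B3LYP-D3(BJ)/def2-SVP in the gas phase.

Now I keep both structures and change the kind of energy, one term at a time. Zero-point energy is the next term. With it, the step has a 25.8 kcal/mol barrier above the reactant at its lowest located minimum, in electronic energy with zero-point energy at ωB97M-V/def2-TZVP//B3LYP-D3(BJ)/def2-SVP in the gas phase.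

The enthalpy of activation is the difference in enthalpy between the saddle point and the reactant. The calculation places the step at a 25.8 kcal/mol barrier above the reactant at its lowest located minimum, in enthalpy at ωB97M-V/def2-TZVP//B3LYP-D3(BJ)/def2-SVP in the gas phase.

Then free energy, harmonic in every mode. The step shows a 25.8 kcal/mol barrier above the reactant at its lowest located minimum, in free energy (harmonic, 1 atm) at ωB97M-V/def2-TZVP//B3LYP-D3(BJ)/def2-SVP in the gas phase.

Now I change the treatment of the low modes. That treatment brings a 25.7 kcal/mol barrier above the reactant at its lowest located minimum, in free energy (low modes after Grimme, 1 atm) at ωB97M-V/def2-TZVP//B3LYP-D3(BJ)/def2-SVP in the gas phase.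

Next I change the standard state. For the harmonic treatment I note a 25.8 kcal/mol barrier above the reactant at its lowest located minimum, in free energy (harmonic, 1 M) at ωB97M-V/def2-TZVP//B3LYP-D3(BJ)/def2-SVP in the gas phase. For the low-mode treatment I note a 25.7 kcal/mol barrier above the reactant at its lowest located minimum, in free energy (low modes after Grimme, 1 M) at ωB97M-V/def2-TZVP//B3LYP-D3(BJ)/def2-SVP in the gas phase.

The same comparison of kinds exists at the geometry level, counted from the same reactant. At B3LYP-D3(BJ)/def2-SVP in the gas phase, free energy (low modes after Grimme, 1 M) in place of electronic energy lowers the barrier, counted from the reactant at its lowest located minimum, by 1.9 kcal/mol.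

Now where the step leads. The step has a reaction energy of -15.9 kcal/mol between the minima at the two ends of the path, in electronic energy at ωB97M-V/def2-TZVP//B3LYP-D3(BJ)/def2-SVP in the gas phase. The calculation also holds a reaction energy of -18.3 kcal/mol between the minima at the two ends of the path, in electronic energy at B3LYP-D3(BJ)/def2-SVP in the gas phase.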